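`Fc1cccc([C@:4]23O[C@H:8]([CH:3]=[CH:7]2)[C:1](C(F)(F)F)=[C:5]3C(F)(F)F)c1>>Fc1cccc(-[c:4]2o[cH:8][cH:3][cH:7]2)c1.FC(F)(F)[C:1]#[C:5]C(F)(F)F`

`FC(F)(F)[C:1]1=[C:5](C(F)(F)F)[C@@H:4]2O[C@H:8]1[CH:3]=[CH:7]2>>FC(F)(F)[C:1]#[C:5]C(F)(F)F.o1[cH:4][cH:7][cH:3][cH:8]1`

One class holds both reactions shown: taken from left to right as drawn, either one is a retro-Diels-Alder loss of an alkyne from a 7-oxanorbornadiene to a furan.

The 3-fluorophenyl member and the hydrogen member share one bicyclic frame on the left-hand side: a six-membered carbon ring of C1, C5, C4, C7, C3 and C8, spanned by an oxygen atom that joins C4 to C8, with a trifluoromethyl group on C1 and another on C5. The right-hand side of each member holds two separate molecules, a furan with the ring C4, oxygen, C8, C3, C7, and an alkyne in which C1 and C5 each bear their trifluoromethyl group. Two bonds break, C4-C5 and C8-C1. C1-C5, a double bond on the left-hand side, is a triple bond on the right-hand side. In the furan, C4-C7 rises to a double bond and C3-C8 rises to a double bond, while C7-C3 drops to a single bond.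

The one group that is changed stands on C4, itself an atom whose bonds change: C4 is an end of both C4-C5 and C4-C7. In the 3-fluorophenyl member C4 carries a benzene ring with its fluorine at the meta carbon, further off from C4; in the hydrogen member C4 carries a hydrogen atom. On the right-hand side the group stands on the same atom, now a furan carbon next to the oxygen, and the alkyne is identical in the two members.

A reaction energy is, for both members, the difference between the separate, relaxed molecules of the two sides, left-hand side subtracted from right-hand side; the same structures, those optimised at B3LYP-D3(BJ)/def2-SVP, are used at both levels; two reaction energies within 1.0 kcal/mol of each other are too close to call; otherwise the more negative one is named as the lower; the reaction energies compared are electronic ones, for the gas phase.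

At M06-2X/def2-TZVP the reaction energy of the 3-fluorophenyl member is 17.4 kcal/mol and that of the hydrogen member 21.3 kcal/mol; the difference comes to 3.9 kcal/mol, and the lower value belongs to the 3-fluorophenyl member.

At ωB97M-V/def2-TZVP, 23.6 kcal/mol is computed as the reaction energy of the 3-fluorophenyl member, 25.8 kcal/mol as that of the hydrogen member; the difference comes to 2.2 kcal/mol, and the lower value belongs to the 3-fluorophenyl member.

On paper, the hydrogen member's reaction forwards and the 3-fluorophenyl member's backwards add up to an exchange, whose energy is the hydrogen member's reaction energy less the 3-fluorophenyl member's.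

The step from M06-2X/def2-TZVP to ωB97M-V/def2-TZVP changes the reaction energy of the 3-fluorophenyl member by +6.2 kcal/mol and that of the hydrogen member by +4.5 kcal/mol: the difference goes from +3.9 kcal/mol to +2.2 kcal/mol, a change of 1.7 kcal/mol.

The count for this class covers 202 pairs built from 157 reactions: one reaction energy shifts by 4.5 kcal/mol and a pair's difference by 0.2 kcal/mol (median sizes); in eight pairs out of ten the difference changes by 0.8 kcal/mol at most; a lower member is named at M06-2X/def2-TZVP in 100 pairs; at ωB97M-V/def2-TZVP that member stays lower in 95, gives way in none, and the call is too close in 5; this pair is part of that count.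

For a pair of the class that was not counted, the difference at ωB97M-V/def2-TZVP can be put equal to the one at M06-2X/def2-TZVP, a rule that is off by 0.8 kcal/mol or less eight times out of ten; of the 100 ranked pairs the ranking survives in 95; single reaction energies are shifted at least twice as much, 4.5 kcal/mol against 0.2 kcal/mol in the median; the accuracy of either level is not what these counts test.

The rule, applied to this pair, misses by 1.7 kcal/mol, outside the 0.8 kcal/mol allowed; the ranking is the same both times: the 3-fluorophenyl member lies lower at M06-2X/def2-TZVP and at ωB97M-V/def2-TZVP.

How often such an estimate holds was counted on some computed cases of the class; for further cases it may hold less often.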